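Notes to self on `CC1O[C:7](C)(O)[C:8]1(N)[OH:9]>>CC(O[CH:7](C)O)[C:8](N)=[O:9]`, starting from what the drawing shows. The reactant `CC1O[C:7](C)(O)[C:8]1(N)[OH:9]` is a four-membered ring made of one oxygen and three carbons. C7 is a ring carbon next to the ring oxygen and carries a methyl group and a hydroxyl group. Its ring neighbour C8 carries an amino group and the hydroxyl group O9-H9. The remaining ring carbon has a methyl group and is joined to C8 on one side and to the ring oxygen on the other.

In the product `C[CH:7](O)OC(C)[C:8](N)=[O:9]` the ring is gone. C7-C8 breaks, and that opens the ring. O9-H9 breaks and C7-H9 forms, meaning the hydroxyl hydrogen on O9 ends up on C7. C8-O9 rises to a double bond, which leaves C8 as the carbon of a primary amide. C7 keeps its methyl group, its hydroxyl group and its link to the former ring oxygen. The reacting atoms C7, C8, O9 and H9 form a ring of four atoms at the transition state.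

Questions to carry along the path. Where does the transition state lie within the stretch in which the bonds change? Does the hydrogen leave O9 and reach C7 in one motion, or are these separate events? How high is the climb?

Two conventions before any numbers. For the bonds, by bond order is meant the Wiberg bond order in the IAO basis. For the energies, unless something else is named, an energy here is an electronic energy at B3LYP-D3(BJ)/def2-SVP in the gas phase, and a barrier is counted from the minimum at the reactant end of the path.

Start near the middle of the stretch and look at two things: the length of the ring bond, and whether H9 still sits on its oxygen. The calculation finds that at 49% of the stretch of the path in which the bonds change the electronic energy at B3LYP-D3(BJ)/def2-SVP in the gas phase is 43.9 kcal/mol above the minimum at the reactant end of the path, with C7-H9 at 2.35 Å (bond order 0.01), O9-H9 at 0.97 Å (0.83), C7-C8 at 2.19 Å (0.55).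

Next, the location of the top. Computed, the transition state comes at 82% of the stretch of the path in which the bonds change. The climb to it comes out as a barrier in electronic energy above the minimum at the reactant end of the path at B3LYP-D3(BJ)/def2-SVP in the gas phase that comes to 54.8 kcal/mol. On the same geometries, a second treatment of the energy yields a barrier in electronic energy above the minimum at the reactant end of the path at ωB97M-V/def2-TZVP//B3LYP-D3(BJ)/def2-SVP in the gas phase that comes to 60.1 kcal/mol.

Now the two bonds to hydrogen. H9 has one bond to give up and one to make, and the question was whether these are separate events. On that point, along the path O9-H9 and C7-H9 change together.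

Last, the product end of the stretch. What to check here is where H9 now sits and what remains between the two carbons that used to be ring neighbours. In the optimised path, at 98% of the stretch of the path in which the bonds change the electronic energy at B3LYP-D3(BJ)/def2-SVP in the gas phase is 8.7 kcal/mol above the minimum at the reactant end of the path, with C7-H9 at 1.19 Å (bond order 0.80), O9-H9 at 1.57 Å (0.09), C7-C8 at 2.48 Å (0.00).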